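`c1ccc(O/[CH:2]=[CH:4]/[O:5][CH2:9][C:8]#[CH:1])cc1>>c1ccc(O[C@@H:2]([CH:1]=[C:8]=[CH2:9])[CH:4]=[O:5])cc1`

`C1CCC(/[CH:2]=[CH:4]/[O:5][CH2:9][C:8]#[CH:1])C1>>C1CCC([C@H:2]([CH:1]=[C:8]=[CH2:9])[CH:4]=[O:5])C1`

Each of the two reactions drawn here, read from left to right, is a propargyl Claisen-type [3,3]-sigmatropic rearrangement to an allene.

One group separates the two structures: the phenoxy member carries a phenoxy group where the cyclopentyl member carries a cyclopentyl group, and everything else is drawn alike. In both members the group stands on C2, one end of the C2-C4 double bond. C4 holds O5, O5 holds the propargyl methylene carbon C9, and C9 is joined to C8, which is tied to the terminal alkyne carbon C1 by a triple bond. Six atoms run in a chain: C2, C4, O5, C9, C8, C1. In the phenoxy member the atom bound to C2 is an oxygen that carries a benzene ring; in the cyclopentyl member it is a carbon of a saturated ring. The two ends of the chain join: C2-C1 forms, and O5-C9 breaks. C4-O5 rises to a double bond, C2-C4 drops to a single bond, and C9-C8 rises to a double bond. C8-C1 is a triple bond in the reactant and a double bond in the product. The changed group sits on C2, an atom that gains a bond. Each product has an aldehyde at C4 and O5, an allene along C1, C8 and C9, and C2 as a saturated carbon bearing hydrogen, the aldehyde, the allene and the unchanged group.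

The energies at both levels rest on the geometries optimised at B3LYP-D3(BJ)/def2-SVP; electronic energy and the gas phase apply to every barrier here; gaps of 1.0 kcal/mol or less are left uncalled; the zero of both barriers is the reactant at its lowest located minimum. For the phenoxy member the barrier at B3LYP/def2-SVP is 27.2 kcal/mol, for the cyclopentyl member it is 29.4 kcal/mol: the phenoxy member has the lower barrier, by 2.2 kcal/mol. At B3LYP-D3(BJ)/def2-SVP the calculation gives 24.0 kcal/mol for the phenoxy member and 26.4 kcal/mol for the cyclopentyl member; between the two lies a gap of 2.4 kcal/mol, the phenoxy member being the lower. The barriers move by -3.2 kcal/mol for the phenoxy member and by -3.0 kcal/mol for the cyclopentyl member between B3LYP/def2-SVP and B3LYP-D3(BJ)/def2-SVP; with its sign, as the cyclopentyl member's barrier less the phenoxy member's, the gap reads +2.2 kcal/mol and then +2.4 kcal/mol: a move of 0.2 kcal/mol. For the 79 pairs counted in this class, which 54 reactions make up, a barrier's move has a median size of 2.8 kcal/mol, a gap's move one of 0.6 kcal/mol, and eight of ten gaps move by no more than 0.9 kcal/mol; the order that is called at B3LYP/def2-SVP, in 65 pairs, stands at B3LYP-D3(BJ)/def2-SVP in 59, is turned round in none and is too close to call in 6; this pair is one of those counted. When a further pair of the class is taken up, the estimate of the gap at B3LYP-D3(BJ)/def2-SVP is the gap at B3LYP/def2-SVP, to within 0.9 kcal/mol in eight cases of ten; a barrier by itself moves by 2.8 kcal/mol in the median, at least twice as far as a gap (0.6 kcal/mol); what is counted is what the change of level does to a pair's gap, not the error of either level. For this pair the gap's move is 0.2 kcal/mol: within the 0.9 kcal/mol that covers eight cases of ten; the phenoxy member has the lower barrier at B3LYP/def2-SVP and at B3LYP-D3(BJ)/def2-SVP alike: the order holds.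

How often such an estimate holds was counted on some computed cases of the class; for further cases it may hold less often.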